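Bonds to settle in `Cl[Si:8]Cl.COc1ccccc1[SiH3:1]>>COc1ccccc1[SiH2:1][SiH:8](Cl)Cl`: Si8-Si1 forms, Si8-H1 forms, Si1-H1 breaks. The step drawn here, read from left to right, is an insertion of a silylene into the Si-H bond of a hydrosilane. Partner A is `Cl[Si:8]Cl`, which bears Si8, and partner B is `COc1ccccc1[SiH3:1]`, which bears Si1 and H1.

Reading the drawing: Si8 carries two chlorine atoms and no hydrogen, and in the product it is bonded to four atoms, namely both chlorines, Si1 and the former H1. Si1 carries a benzene ring and three hydrogens, one of them H1. The methoxy group stands on the ring carbon next to the one bearing Si1. Si1 keeps its ring and its other two hydrogens. So H1 changes silicon atom, and the two silicon atoms become joined.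

Open questions for later me: where does H1 stand between Si8 and Si1 at the saddle point? How far has each bond come there? Which partner gives electrons to which? How high is the climb, and where does the step end?

Geometry comes first. The saddle point has 2.41 Å for Si8-Si1 and 1.66 Å for Si8-H1 and 1.79 Å for Si1-H1 at the transition state.

Now the progress of each bond. The bond orders are of Wiberg's kind, in the IAO basis and the charges are IAO charges, at B3LYP-D3(BJ)/def2-SVP. Si8-Si1 has covered 68% of the way to its product bond order at the transition state. On the two bonds to H1, Si8-H1 has covered 71% of the way to its product bond order, and Si1-H1 has covered 70% of the way to its product bond order. Si8-H1 and Si1-H1 are about equally far along at the transition state. On average the three forming and breaking bonds stand at 69% of their change in bond order at the transition state, and the saddle point is late.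

Next, the electrons. In the frontier orbitals, the gap from the HOMO of partner B to the LUMO of partner A at B3LYP-D3(BJ)/def2-SVP, 3.3 eV, is smaller than the gap from the HOMO of partner A to the LUMO of partner B at B3LYP-D3(BJ)/def2-SVP, 6.8 eV. Counting charge, partner B has given up 0.18 e of charge at the transition state, and partner A has taken up 0.18 e of charge at the transition state.

Now the energy of the step. The level is ωB97M-V/def2-TZVP//B3LYP-D3(BJ)/def2-SVP in the gas phase, the energies are given in free energy (harmonic, 1 atm) and a barrier is counted from the separated molecules, unless something else is named. The climb comes out as a barrier of 27.7 kcal/mol in free energy (harmonic, 1 atm) above the separated molecules at ωB97M-V/def2-TZVP//B3LYP-D3(BJ)/def2-SVP in the gas phase. The step ends with a reaction energy of -20.6 kcal/mol in free energy (harmonic, 1 atm) between the separate, relaxed molecules of the two sides at ωB97M-V/def2-TZVP//B3LYP-D3(BJ)/def2-SVP in the gas phase.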